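Look at what sits around the reacting atoms, and keep the step in front of you: `CCCc1cc[c:5](-[c:7]2[n:3][o:2][c:8](=O)[o:9]2)s1>>CCCc1cc[c:5]([N:3]=[C:7]=[O:9])s1.O=[C:8]=[O:2]`. C5 is a ring carbon of a thiophene, next to the sulfur, and the propyl group stands on the other carbon next to that sulfur. C5 carries C7, and C7 belongs to a five-membered ring of C7, N3, O2, C8 and O9. What does C8 carry? A carbonyl oxygen outside the ring. As drawn, from left to right, this step is a loss of carbon dioxide from a dioxazolone to an isocyanate (the Lossen type). Which bonds change? Compare the two sides: C5-N3 forms, while C5-C7, N3-O2 and C8-O9 break. The thiophene ring ends up on N3, and C7 stands between N3 and O9. C8 departs with O2 and its carbonyl oxygen as carbon dioxide. C7-O9 rises to a double bond, and O2-C8 rises to a double bond.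

The saddle point and the minima on both sides were optimised at B3LYP-D3(BJ)/def2-SVP, in gas phase. Every other level you meet here is a single point on those geometries. How high is the barrier at each level? What reaction energy does each level give? How far does each barrier stand from the one at the geometry's own level? One convention before the numbers: energies are given in electronic energy at B3LYP-D3(BJ)/def2-SVP in the gas phase and a barrier is counted from the reactant at its lowest located minimum, unless something else is named.

The geometry's own level opens with a 40.4 kcal/mol barrier at B3LYP-D3(BJ)/def2-SVP in the gas phase, in electronic energy, above the reactant at its lowest located minimum. Now take three single points, all with one functional and each with its own basis set. The first of them returns a 51.3 kcal/mol barrier at M06-2X/6-31G(d)//B3LYP-D3(BJ)/def2-SVP in the gas phase, in electronic energy, above the reactant at its lowest located minimum. The second returns a 45.9 kcal/mol barrier at M06-2X/6-311+G(d,p)//B3LYP-D3(BJ)/def2-SVP in the gas phase, in electronic energy, above the reactant at its lowest located minimum. The third returns a 48.7 kcal/mol barrier at M06-2X/def2-TZVP//B3LYP-D3(BJ)/def2-SVP in the gas phase, in electronic energy, above the reactant at its lowest located minimum. Two other functionals remain. One brings a 45.2 kcal/mol barrier at PBE0-D3(BJ)/def2-TZVP//B3LYP-D3(BJ)/def2-SVP in the gas phase, in electronic energy, above the reactant at its lowest located minimum. The other brings a 42.0 kcal/mol barrier at ωB97X-D/6-311+G(d,p)//B3LYP-D3(BJ)/def2-SVP in the gas phase, in electronic energy, above the reactant at its lowest located minimum.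

Now the reaction energies, in the same order. You begin with a -38.6 kcal/mol reaction energy at B3LYP-D3(BJ)/def2-SVP in the gas phase, in electronic energy, between the separate, relaxed molecules of the two sides. Then comes a -29.9 kcal/mol reaction energy at M06-2X/6-31G(d)//B3LYP-D3(BJ)/def2-SVP in the gas phase, in electronic energy, between the separate, relaxed molecules of the two sides. Beside it stands a -39.0 kcal/mol reaction energy at M06-2X/6-311+G(d,p)//B3LYP-D3(BJ)/def2-SVP in the gas phase, in electronic energy, between the separate, relaxed molecules of the two sides. The third single point of that set gives a -36.7 kcal/mol reaction energy at M06-2X/def2-TZVP//B3LYP-D3(BJ)/def2-SVP in the gas phase, in electronic energy, between the separate, relaxed molecules of the two sides. The calculation continues with a -33.7 kcal/mol reaction energy at PBE0-D3(BJ)/def2-TZVP//B3LYP-D3(BJ)/def2-SVP in the gas phase, in electronic energy, between the separate, relaxed molecules of the two sides. The list closes with a -41.5 kcal/mol reaction energy at ωB97X-D/6-311+G(d,p)//B3LYP-D3(BJ)/def2-SVP in the gas phase, in electronic energy, between the separate, relaxed molecules of the two sides.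

And how far does each level stand from the geometry's own? Go through them once more, one at a time. Set against B3LYP-D3(BJ)/def2-SVP, M06-2X/6-31G(d)//B3LYP-D3(BJ)/def2-SVP raises the barrier, counted from the reactant at its lowest located minimum, by 10.9 kcal/mol; both barriers are in electronic energy in the gas phase. Set against B3LYP-D3(BJ)/def2-SVP, M06-2X/6-311+G(d,p)//B3LYP-D3(BJ)/def2-SVP raises the barrier, counted from the reactant at its lowest located minimum, by 5.5 kcal/mol; both barriers are in electronic energy in the gas phase. With the third basis set, set against B3LYP-D3(BJ)/def2-SVP, M06-2X/def2-TZVP//B3LYP-D3(BJ)/def2-SVP raises the barrier, counted from the reactant at its lowest located minimum, by 8.3 kcal/mol; both barriers are in electronic energy in the gas phase. Turning to the other two functionals, set against B3LYP-D3(BJ)/def2-SVP, PBE0-D3(BJ)/def2-TZVP//B3LYP-D3(BJ)/def2-SVP raises the barrier, counted from the reactant at its lowest located minimum, by 4.8 kcal/mol; both barriers are in electronic energy in the gas phase. For the last level, set against B3LYP-D3(BJ)/def2-SVP, ωB97X-D/6-311+G(d,p)//B3LYP-D3(BJ)/def2-SVP raises the barrier, counted from the reactant at its lowest located minimum, by 1.6 kcal/mol; both barriers are in electronic energy in the gas phase.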